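In `C[CH:4]=[N+:2]=[N-:7]` the carbon C4 carries a methyl group and a hydrogen and is joined to N2, which bears the formal positive charge; the terminal nitrogen N7 bears the formal negative charge. In `C[C:9](C)=[CH:8]C=O` the alkene carbon C9 carries two methyl groups, and its neighbour C8 carries a hydrogen and the aldehyde group. The product `C[C@H:4]1[N:2]=[N:7][C@H:8](C=O)[C:9]1(C)C` is a five-membered ring in which C4 is bonded to C9 and N7 to C8. Two bonds form: C4-C9 is a new bond between the methyl-bearing carbon and the dimethyl-bearing carbon, and N7-C8 is a new bond between the terminal nitrogen and the carbon next to the aldehyde. As drawn, C4-N2 drops to a single bond and C9-C8 drops to a single bond, while the two nitrogen atoms remain joined by a double bond and the formal charges vanish. At the saddle point the reacting atoms C4, N2, N7, C8 and C9 form a ring of five atoms, and the aldehyde's carbonyl group is s-cis to the reacting C9-C8 double bond.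

The saddle point and the minima on both sides were optimised at B3LYP-D3(BJ)/def2-SVP in the gas phase; every other level is a single point on those geometries. A convention for the energies is needed at this stage: unless something else is named, an energy here is an electronic energy at B3LYP-D3(BJ)/def2-SVP in the gas phase, and a barrier is counted from the separated molecules. How high is the barrier of this step, and what does a change of level do to it? How does the energy of the ring product compare with that of the two separate molecules at each level?

The shifts are told ahead of the barriers, beginning with the change of basis set alone: in electronic energy in the gas phase, the change from B3LYP-D3(BJ)/def2-SVP to B3LYP-D3(BJ)/def2-TZVP//B3LYP-D3(BJ)/def2-SVP raises the barrier, counted from the separated molecules, by 2.0 kcal/mol. For the second single-point level, in electronic energy in the gas phase, the change from B3LYP-D3(BJ)/def2-SVP to M06-2X/def2-TZVP//B3LYP-D3(BJ)/def2-SVP raises the barrier, counted from the separated molecules, by 3.6 kcal/mol.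

The barriers themselves come next, in the same order of levels: with the saddle point and the minima on both sides kept as optimised at B3LYP-D3(BJ)/def2-SVP, the barrier in electronic energy above the separated molecules in the gas phase comes to 8.6 kcal/mol at B3LYP-D3(BJ)/def2-SVP, 10.6 kcal/mol at B3LYP-D3(BJ)/def2-TZVP and 12.2 kcal/mol at M06-2X/def2-TZVP.

The reaction energies belong to the same set of geometries. At the geometry's own level the calculation finds a -26.4 kcal/mol reaction energy in electronic energy between the separate, relaxed molecules of the two sides at B3LYP-D3(BJ)/def2-SVP in the gas phase. The first single point yields a -22.5 kcal/mol reaction energy in electronic energy between the separate, relaxed molecules of the two sides at B3LYP-D3(BJ)/def2-TZVP//B3LYP-D3(BJ)/def2-SVP in the gas phase. The second single point comes out as a -31.5 kcal/mol reaction energy in electronic energy between the separate, relaxed molecules of the two sides at M06-2X/def2-TZVP//B3LYP-D3(BJ)/def2-SVP in the gas phase.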